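Student: How high is the barrier when furan adds across the alkene of this substrate, and how long are the two new bonds at the transition state?

Tutor: Begin with the drawn structures, because everything else grows out of them: `N(c1cc(ccc1C)C)C(/[CH:3]=[CH:1]/c1c(=O)c2c(oc1)cc(cc2)OC)=O.[cH:6]1o[cH:9][cH:2][cH:5]1>>c1(ccc(C)cc1NC(=O)[C@@H:3]1[C@H:1]([C@H:9]2[CH:2]=[CH:5][C@@H:6]1O2)c1c(c2ccc(OC)cc2oc1)=O)C`. Look at the left side. In the substrate, C1 and C3 are the two carbons of the alkene. C1 is attached to a fused ring system that carries a ring ketone and a methoxy group, and C3 is attached to the amide carbonyl. In the furan, C9 and C6 are the two carbons bonded to the ring oxygen, and C2 and C5 lie between them. Now look at the right side. Two new bonds form, C1-C9 and C3-C6, and the oxygen bridges C9 and C6. C1-C3 drops to a single bond. C9-C2 and C5-C6 drop to single bonds as well, and C2-C5 becomes double.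

As drawn, the step is a Diels-Alder reaction.

Before any calculation, let us follow somebody reasoning from the drawing. The forecaster was given the structures, the bonds that change, the method and what was asked, and no number. The forecaster reasoned that furan must give up the stabilisation of its ring, which should raise the barrier. It reasoned that the amide carbonyl would activate the alkene. It expected the fused ring system to add a weaker activation. It thought that a secondary amide would be a poorer acceptor than an ester, since its nitrogen would donate into the carbonyl. A substituent on each alkene carbon should add some further cost. The forecaster guessed a figure for the barrier from these points.

The forecaster expected the two new bonds to form unevenly. It reasoned that the amide carbonyl would make C1 the more electrophilic alkene carbon. It expected the ring system on C1 to pull less strongly in the opposite direction. C9 should attack C1 ahead of the other closure. C3 should keep enolate-like character. The forecaster concluded that C1-C9 would be the shorter bond at the transition state and that C3-C6 would be the longer one.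

Now for the calculation.

The source of geometries and energies is a neural network potential named OrbMol v2. The potential was fitted to ωB97M-V/def2-TZVPD. Geometries and energies both carry a correction from a small network taught on like steps at the potential's target DFT level. Barriers are counted from the isolated molecules, as gas-phase electronic energy.

Compare the two sides of the drawn step first, which gives a -6.7 kcal/mol reaction energy between the isolated, relaxed molecules of the two sides. The step itself has a barrier of 23.3 kcal/mol. The blind forecast of 19.0 kcal/mol for the barrier proved 4.3 kcal/mol too low. A single initial conformer underlies the barrier.

Next, look inside the saddle point. Wiberg bond orders and charges are those of GFN2-xTB. Between the two partners, the furan has given up electron density at the transition state, and the substrate has taken up electron density at the saddle point. The alkene bond of the substrate appears as C1-C3 with a bond order of 1.38 at the saddle. Around the furan ring we find C9-C2 with a bond order of 1.28, C2-C5 with a bond order of 1.57 and C5-C6 with a bond order of 1.29. The two new bonds show up as C1-C9 with a bond order of 0.39 and C3-C6 with a bond order of 0.37.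

That leaves the distances, your second question. For reference, take C1-C9 at 1.56 Å at the path's product end and C3-C6 at 1.57 Å in the path's last minimum. Set beside these stands C1-C9 at 2.08 Å in the transition structure. The forecast of 2.08 Å for C1-C9 proved right to the printed digit. The other new bond appears as C3-C6 at 2.11 Å in the transition structure. The forecast of 2.34 Å for C3-C6 was 0.23 Å too long. The carbonyl group on the alkene lies away from the diene (exo), and the other approach is not told here.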